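I look at the reaction as drawn: `COC(=O)C[C:9]1=[C:6](C)[CH2:4][S@:1](=O)[O:3][CH2:7]1>>COC(=O)C[C:9]([C:6](C)=[CH2:4])=[CH2:7].O=[S:1]=[O:3]`. The ring has six atoms: C9, C6, C4, S1, O3 and C7. C9 carries a methylene with the methyl ester on it. C6 carries a methyl group. C4 is a methylene joined to S1, and C7 is a methylene joined to O3. S1 also holds its second oxygen.

Now I read across the arrow. C4-S1 breaks. C7-O3 breaks. C4-C6 rises to a double bond, C9-C7 rises to a double bond, and C6-C9 drops to a single bond. O3-S1 rises to a double bond in the sulfur dioxide that leaves.

The step drawn here, read from left to right, is a retro-hetero-Diels-Alder loss of sulfur dioxide from a sultine to a diene.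

I take the saddle point and the minima on both sides as optimised at B3LYP-D3(BJ)/def2-SVP. Every other level is a single point on those geometries. How high is the barrier? How far does its number differ from level to level?

One convention comes before any number: unless the sentence names something else, read every energy as electronic energy at B3LYP-D3(BJ)/def2-SVP in the gas phase and every barrier as measured from the reactant at its lowest located minimum. This step's numbers are for its exo transition state, which lies above the endo one.

I start with the basis set alone: going from B3LYP-D3(BJ)/def2-SVP to B3LYP-D3(BJ)/def2-TZVP//B3LYP-D3(BJ)/def2-SVP, in electronic energy in the gas phase, lowers the barrier, counted from the reactant at its lowest located minimum, by 3.0 kcal/mol. Next I change the functional and keep the basis set of the geometry: going from B3LYP-D3(BJ)/def2-SVP to PBE0-D3(BJ)/def2-SVP//B3LYP-D3(BJ)/def2-SVP, in electronic energy in the gas phase, raises the barrier, counted from the reactant at its lowest located minimum, by 6.2 kcal/mol. The next level changes functional and basis set at once: going from B3LYP-D3(BJ)/def2-SVP to ωB97M-V/def2-TZVP//B3LYP-D3(BJ)/def2-SVP, in electronic energy in the gas phase, raises the barrier, counted from the reactant at its lowest located minimum, by 6.1 kcal/mol. Two levels remain, one functional on two basis sets. I take the first of the pair: going from B3LYP-D3(BJ)/def2-SVP to ωB97X-D/6-311+G(d,p)//B3LYP-D3(BJ)/def2-SVP, in electronic energy in the gas phase, raises the barrier, counted from the reactant at its lowest located minimum, by 6.7 kcal/mol. Then the second: going from B3LYP-D3(BJ)/def2-SVP to ωB97X-D/def2-TZVP//B3LYP-D3(BJ)/def2-SVP, in electronic energy in the gas phase, raises the barrier, counted from the reactant at its lowest located minimum, by 5.8 kcal/mol.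

That settles the shifts. What are the barriers themselves? With the saddle point and the minima on both sides kept as optimised at B3LYP-D3(BJ)/def2-SVP, the barrier in electronic energy above the reactant at its lowest located minimum in the gas phase comes to 19.7 kcal/mol at B3LYP-D3(BJ)/def2-SVP, 16.7 kcal/mol at B3LYP-D3(BJ)/def2-TZVP, 25.9 kcal/mol at PBE0-D3(BJ)/def2-SVP, 25.8 kcal/mol at ωB97M-V/def2-TZVP, 26.4 kcal/mol at ωB97X-D/6-311+G(d,p) and 25.5 kcal/mol at ωB97X-D/def2-TZVP.

Now the two ends of the step. What separates the reactant from the diene and sulfur dioxide?

I begin at the level of the geometry, where the calculation gives a reaction energy of 16.9 kcal/mol between the separate, relaxed molecules of the two sides, in electronic energy at B3LYP-D3(BJ)/def2-SVP in the gas phase. The second basis set for that functional brings a reaction energy of 6.2 kcal/mol between the separate, relaxed molecules of the two sides, in electronic energy at B3LYP-D3(BJ)/def2-TZVP//B3LYP-D3(BJ)/def2-SVP in the gas phase. The next two levels in my order give a reaction energy of 24.6 kcal/mol between the separate, relaxed molecules of the two sides, in electronic energy at PBE0-D3(BJ)/def2-SVP//B3LYP-D3(BJ)/def2-SVP in the gas phase and a reaction energy of 10.0 kcal/mol between the separate, relaxed molecules of the two sides, in electronic energy at ωB97M-V/def2-TZVP//B3LYP-D3(BJ)/def2-SVP in the gas phase. The remaining pair gives a reaction energy of 14.4 kcal/mol between the separate, relaxed molecules of the two sides, in electronic energy at ωB97X-D/6-311+G(d,p)//B3LYP-D3(BJ)/def2-SVP in the gas phase and a reaction energy of 8.3 kcal/mol between the separate, relaxed molecules of the two sides, in electronic energy at ωB97X-D/def2-TZVP//B3LYP-D3(BJ)/def2-SVP in the gas phase.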